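What happens in this step, `C=[CH:4][OH:1].C[C:7](C)=[CH:6]N>>C=[CH:4][C:7](C)(C)[C@H:6](N)[OH:1]`, and how high is its barrier?

Let us go slowly and begin with what the drawing shows. The molecule `C=[CH:4][OH:1]` has two carbons joined by a double bond. One of them is a methylene end. The other is C4, which carries one hydrogen and the hydroxyl group with its oxygen O1. The partner `C[C:7](C)=[CH:6]N` also has a carbon-carbon double bond, here between C7 and C6. C7 carries two methyl groups, and C6 carries one hydrogen and an amino group.

Now look at `C=[CH:4][C:7](C)(C)[C@H:6](N)[OH:1]`. C4 keeps its double bond to the methylene end, and its other neighbour is now C7. C7 keeps both methyl groups and is joined to C6 by a single bond. C6 holds the amino group and the hydroxyl group, and it is drawn with a defined configuration. So the hydroxyl group has moved from C4 to C6, and C7 has taken its place on C4.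

Compare the two sides bond by bond. C7-C4 forms and C6-O1 forms, so two bonds form. C4-O1 breaks, and C7-C6 drops to a single bond. At the transition state the reacting atoms C4, O1, C6 and C7 form a ring of four atoms.

What would one expect from the structures alone? The forecaster argued that the height of the barrier would come from the ring of four atoms and from an oxygen sitting between two carbons. The forecaster reasoned that the amino group would let C6 carry positive charge once C7 starts to bond, and that this charge would draw O1 toward C6. The forecaster pictured C6-O1 developing ahead of the rupture of C4-O1. The forecaster judged that the transition state would sit midway along the path. The forecaster expected a distinct second stage behind the saddle in which C4-O1 would finally break.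

Now we can turn to the calculation, and two conventions come along with it. For the energies, barriers are counted from the complex of the two partners; unless something else is named they are given in electronic energy, in the gas phase, at B3LYP-D3(BJ)/def2-SVP. For the bonds, the bond orders are of Wiberg's kind, in the IAO basis.

To follow the reaction, keep your eye on three bonds, C7-C4, C6-O1 and C4-O1, and on the energy at each stop. At 1% of the stretch of the path in which the bonds change the electronic energy at B3LYP-D3(BJ)/def2-SVP in the gas phase is 20.2 kcal/mol above the complex of the two partners, with C7-C4 at 2.37 Å (bond order 0.09), C6-O1 at 2.59 Å (0.01), C4-O1 at 1.38 Å (1.02).

Where does the transition state lie? The transition state comes at 59% of the stretch of the path in which the bonds change. And how high is that point? The calculation finds a barrier of 57.4 kcal/mol in electronic energy above the complex of the two partners at B3LYP-D3(BJ)/def2-SVP in the gas phase. Beside it stands a barrier of 57.3 kcal/mol in electronic energy above the complex of the two partners at ωB97M-V/def2-TZVP//B3LYP-D3(BJ)/def2-SVP in the gas phase. As for the height, the blind forecast of 48.0 kcal/mol for the barrier in electronic energy above the complex of the two partners at B3LYP-D3(BJ)/def2-SVP in the gas phase was 9.4 kcal/mol too low. The blind forecast that the transition state would be central holds: judged by how far the bond changes have come, the transition state is central.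

Do the bonds change together or one after the other? Along the path C7-C4 changes before C6-O1, and along the path C7-C4 changes before C4-O1. Each bond can also be given its own mark on the path. C7-C4 is half changed at 27% of the stretch of the path in which the bonds change; C4-O1 is half changed at 61% of that stretch; C6-O1 is half changed at 68% of that stretch. For the two bonds at O1, the blind forecast that C6-O1 would change before C4-O1 along the path is one that the numbers lean against: they put C4-O1 ahead, though not by enough on every measure for a firm call. The forecast that the path would run in two stages does not hold: along the path the bonds change in one stage.

The last stop to inspect is the close of that stretch, with the same three bonds in view. At 100% of the stretch of the path in which the bonds change the electronic energy at B3LYP-D3(BJ)/def2-SVP in the gas phase is 6.1 kcal/mol above the complex of the two partners, with C7-C4 at 1.52 Å (bond order 0.98), C6-O1 at 1.53 Å (0.86), C4-O1 at 2.20 Å (0.06). At 100% of that stretch the path is not yet at its end: the energy there lies 18.6 kcal/mol above the minimum at the product end of the path. The path has a reaction energy of -12.5 kcal/mol in electronic energy between the minima at the two ends of the path at B3LYP-D3(BJ)/def2-SVP in the gas phase.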